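We write the step on the board: `F/[CH:7]=[CH:9]/CCC/[CH:1]=[C:6](\Cl)[CH:2]=[CH2:8]>>F[C@@H:7]1[CH2:8][CH:2]=[C:6](Cl)[C@@H:1]2CCC[C@H:9]21`. Look at what sits on the reacting atoms. A fluorine sits on C7 and a chlorine on C6, while C8 is a methylene end, and C2 and C1 each carry one hydrogen. C1 and C9 also hold the two ends of a chain of three methylene groups.

Reading across the arrow, two bonds form, C8-C7 and C1-C9. C2-C6 rises to a double bond, and C8-C2, C6-C1 and C7-C9 each drop to a single bond. The product as drawn holds a six-membered ring fused to a five-membered ring, with the fluorine and the chlorine both on the six-membered ring.

As drawn, from left to right, this step is an intramolecular Diels-Alder reaction.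

Now our question for the board: when we say the barrier of this step, what number do we mean? How high is the saddle point in bare electronic energy? Where does it stand when we go over to other kinds of energy, and which way does each change of kind move it?

We fix our ground rules now: here the level is ωB97M-V/def2-TZVP//B3LYP-D3(BJ)/def2-SVP in the gas phase, energies are told in electronic energy and a barrier is measured from the reactant at its lowest located minimum, save where something else is named. We begin with the bare quantity, and for this saddle point the calculation finds a barrier of 31.7 kcal/mol at ωB97M-V/def2-TZVP//B3LYP-D3(BJ)/def2-SVP in the gas phase, in electronic energy, above the reactant at its lowest located minimum. Each entry from here on describes one and the same saddle point.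

Next on the board, with zero-point energy counted, stands a barrier of 32.1 kcal/mol at ωB97M-V/def2-TZVP//B3LYP-D3(BJ)/def2-SVP in the gas phase, in electronic energy with zero-point energy, above the reactant at its lowest located minimum. Enthalpy is the next column, and there we write a barrier of 31.0 kcal/mol at ωB97M-V/def2-TZVP//B3LYP-D3(BJ)/def2-SVP in the gas phase, in enthalpy, above the reactant at its lowest located minimum.

The free energy of activation is the Gibbs free energy of the transition state minus that of the reactant, the quantity that enters the rate of a step. With every mode treated as harmonic, we write a barrier of 34.7 kcal/mol at ωB97M-V/def2-TZVP//B3LYP-D3(BJ)/def2-SVP in the gas phase, in free energy (harmonic, 1 atm), above the reactant at its lowest located minimum. The low modes deserve their own line, and the treatment after Grimme brings a barrier of 33.8 kcal/mol at ωB97M-V/def2-TZVP//B3LYP-D3(BJ)/def2-SVP in the gas phase, in free energy (low modes after Grimme, 1 atm), above the reactant at its lowest located minimum.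

Last in this column comes the standard state. We move the reference to the molar standard state, and the harmonic treatment gives a barrier of 34.7 kcal/mol at ωB97M-V/def2-TZVP//B3LYP-D3(BJ)/def2-SVP in the gas phase, in free energy (harmonic, 1 M), above the reactant at its lowest located minimum. With the low modes treated after Grimme, the same standard state gives a barrier of 33.8 kcal/mol at ωB97M-V/def2-TZVP//B3LYP-D3(BJ)/def2-SVP in the gas phase, in free energy (low modes after Grimme, 1 M), above the reactant at its lowest located minimum.

That leaves the place where the step leads. The step ends with a reaction energy of -36.3 kcal/mol at B3LYP-D3(BJ)/def2-SVP in the gas phase, in electronic energy, between the minima at the two ends of the path. The step also shows a reaction energy of -41.2 kcal/mol at ωB97M-V/def2-TZVP//B3LYP-D3(BJ)/def2-SVP in the gas phase, in electronic energy, between the minima at the two ends of the path.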